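`C[C@H:5]1[CH:9]=[C:4](c2ncco2)[CH2:1][S:7]1(=O)=O`

The reactant is a five-membered cyclic sulfone. Its sulfur atom S7 carries two oxygens and is bonded to the methylene carbon C1 and to C5. C5 bears a methyl group, C4 bears an oxazole ring, and C9 and C4 are joined by the ring double bond. The reaction as drawn is `C[C@H:5]1[CH:9]=[C:4](c2ncco2)[CH2:1][S:7]1(=O)=O>>C/[CH:5]=[CH:9]\[C:4](c1ncco1)=[CH2:1].O=[S:7]=O`. As drawn, from left to right, this step is a cheletropic loss of sulfur dioxide from a 3-sulfolene to a diene. Both C5-S7 and C1-S7 break, C5-C9 and C4-C1 rise to double bonds, and C9-C4 drops to a single bond.

The forecaster reasoned that the methyl group on C5 would weaken the C5-S7 bond slightly and lower the barrier a little. From the structures one would expect the oxazolyl group on C4 to matter more, since the transition state should already share in the conjugation that the product extends over the whole diene. The forecaster judged that these two effects should bring the barrier below that of a plain cyclic sulfone. The step should still be uphill in electronic energy, and its reaction energy should lie clearly under the barrier. The gain of diene conjugation would moderate that climb.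

Energies are given in electronic energy at ωB97M-V/def2-TZVP//B3LYP-D3(BJ)/def2-SVP in the gas phase, unless something else is named, and a barrier is counted from the reactant at its lowest located minimum. For this saddle point the calculation finds a 38.7 kcal/mol barrier in electronic energy above the reactant at its lowest located minimum at ωB97M-V/def2-TZVP//B3LYP-D3(BJ)/def2-SVP in the gas phase. The blind forecast of 31.0 kcal/mol for the barrier in electronic energy above the reactant at its lowest located minimum at ωB97M-V/def2-TZVP//B3LYP-D3(BJ)/def2-SVP in the gas phase lies 7.7 kcal/mol under the calculated value.

The same saddle point can be counted in other kinds of energy. Zero-point energy comes in next, with a 36.7 kcal/mol barrier in electronic energy with zero-point energy above the reactant at its lowest located minimum at ωB97M-V/def2-TZVP//B3LYP-D3(BJ)/def2-SVP in the gas phase. Seen as a shift, going from electronic energy to electronic energy with zero-point energy at B3LYP-D3(BJ)/def2-SVP in the gas phase lowers the barrier, counted from the reactant at its lowest located minimum, by 2.0 kcal/mol.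

The next term is the heat that the molecule takes up at constant pressure on passing from the reactant to the saddle point. As its enthalpy of activation, this step has a 37.1 kcal/mol barrier in enthalpy above the reactant at its lowest located minimum at ωB97M-V/def2-TZVP//B3LYP-D3(BJ)/def2-SVP in the gas phase. The matching shift is a clause of its own: going from electronic energy to enthalpy at B3LYP-D3(BJ)/def2-SVP in the gas phase lowers the barrier, counted from the reactant at its lowest located minimum, by 1.6 kcal/mol.

Free energy is the next kind, with a 36.0 kcal/mol barrier in free energy (harmonic, 1 atm) above the reactant at its lowest located minimum at ωB97M-V/def2-TZVP//B3LYP-D3(BJ)/def2-SVP in the gas phase. Here too, going from electronic energy to free energy (harmonic, 1 atm) at B3LYP-D3(BJ)/def2-SVP in the gas phase lowers the barrier, counted from the reactant at its lowest located minimum, by 2.7 kcal/mol. The treatment of the low modes brings a 36.1 kcal/mol barrier in free energy (low modes after Grimme, 1 atm) above the reactant at its lowest located minimum at ωB97M-V/def2-TZVP//B3LYP-D3(BJ)/def2-SVP in the gas phase. The standard state then enters, with a 36.0 kcal/mol barrier in free energy (harmonic, 1 M) above the reactant at its lowest located minimum at ωB97M-V/def2-TZVP//B3LYP-D3(BJ)/def2-SVP in the gas phase. Both changes at once give a 36.1 kcal/mol barrier in free energy (low modes after Grimme, 1 M) above the reactant at its lowest located minimum at ωB97M-V/def2-TZVP//B3LYP-D3(BJ)/def2-SVP in the gas phase.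

The geometries can also stay fixed while the level changes. Side by side, the barrier in electronic energy above the reactant at its lowest located minimum in the gas phase, always with the saddle point and the minima on both sides as optimised at B3LYP-D3(BJ)/def2-SVP, comes to 23.6 kcal/mol at B3LYP-D3(BJ)/def2-SVP, 26.6 kcal/mol at B3LYP/6-31G(d), 26.4 kcal/mol at B3LYP-D3(BJ)/6-31G(d) and 38.7 kcal/mol at ωB97M-V/def2-TZVP. Within that series, going from B3LYP-D3(BJ)/def2-SVP to B3LYP/6-31G(d)//B3LYP-D3(BJ)/def2-SVP, in electronic energy in the gas phase, raises the barrier, counted from the reactant at its lowest located minimum, by 3.0 kcal/mol, and going from B3LYP-D3(BJ)/def2-SVP to B3LYP-D3(BJ)/6-31G(d)//B3LYP-D3(BJ)/def2-SVP, in electronic energy in the gas phase, raises the barrier, counted from the reactant at its lowest located minimum, by 2.8 kcal/mol.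

What remains is where the step leads. The path ends with a reaction energy of 14.6 kcal/mol in electronic energy between the minima at the two ends of the path at ωB97M-V/def2-TZVP//B3LYP-D3(BJ)/def2-SVP in the gas phase. The geometry's own functional gives a reaction energy of 2.7 kcal/mol in electronic energy between the minima at the two ends of the path at B3LYP-D3(BJ)/def2-SVP in the gas phase. The step also has a reaction energy of 20.9 kcal/mol in electronic energy between the separate, relaxed molecules of the two sides at ωB97M-V/def2-TZVP//B3LYP-D3(BJ)/def2-SVP in the gas phase. The blind forecast of 14.0 kcal/mol for the reaction energy in electronic energy between the separate, relaxed molecules of the two sides at ωB97M-V/def2-TZVP//B3LYP-D3(BJ)/def2-SVP in the gas phase lies 6.9 kcal/mol under the calculated value.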